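Take the two tetrazoles in front of you, `C[c:7]1[n:8][n:2][n:9](-c2ccccc2[N+](=O)[O-])[n:6]1` and `COCc1ccccc1-[n:9]1[n:2][n:8][c:7](C)[n:6]1`. Which groups sit on the reacting atoms? In both members C7 carries a methyl group, N9 carries an aryl ring, and N2, N8 and N6 carry nothing. The five-membered ring gives up N2 and N8 as dinitrogen: C7-N8 breaks and N9-N2 breaks. As drawn, each product has a formal negative charge on N9 and a formal positive charge on N6. Where is the one change? You find it on the aryl ring, at the carbon next to the one bonded to N9: a nitro group in one member, a methoxymethyl group in the other. It stands on no reacting atom and next to none; it lies further off.

What would a forecaster make of that, with only the drawings at hand? The forecaster reasoned that the nitro group would take up the negative charge appearing on N9 through the aryl ring. It reasoned that the methoxymethyl group could accept no such charge. The forecaster expected the nitro member to have the lower barrier. The forecaster guessed the size of the gap as well; it expected the effect to be damped on its way through the aryl ring.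

What follows is electronic energy at ωB97M-V/def2-TZVP on geometries from B3LYP-D3(BJ)/def2-SVP in the gas phase wherever nothing else is named, with each barrier counted from the reactant at its lowest located minimum. As to the order of the two members, the blind forecast that the nitro member would have the lower barrier holds: the barrier in electronic energy above the reactant at its lowest located minimum at ωB97M-V/def2-TZVP//B3LYP-D3(BJ)/def2-SVP in the gas phase for the methoxymethyl member, 45.3 kcal/mol, is higher than that for the nitro member, 42.1 kcal/mol. The blind forecast of 2.0 kcal/mol for the gap by which the nitro member would lie below the other, both barriers taken in electronic energy above the reactant at its lowest located minimum at ωB97M-V/def2-TZVP//B3LYP-D3(BJ)/def2-SVP in the gas phase, came out 1.2 kcal/mol too small, which counts as a hit.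

What, then, does the swap of groups do to the barrier? Passing from the nitro member to the methoxymethyl member, the barrier in electronic energy above the reactant at its lowest located minimum at ωB97M-V/def2-TZVP//B3LYP-D3(BJ)/def2-SVP in the gas phase of the methoxymethyl member lies 3.2 kcal/mol above that of the nitro member. For comparison, the barrier in electronic energy above the reactant at its lowest located minimum at B3LYP-D3(BJ)/def2-SVP in the gas phase for the nitro member, 33.7 kcal/mol, is lower than that for the methoxymethyl member, 37.1 kcal/mol.

Now open up each transition state. Charges are IAO charges and bond orders are Wiberg bond orders in the IAO basis, at B3LYP-D3(BJ)/def2-SVP. The group hangs on the ring attached to N9, and the bond you ask about next is N9-N2, then C7-N8. The two members are about the same in the mean share of their change in bond order that the two breaking bonds have made, the charge on N9, the charge on N8 and the synchronicity, all at the transition state. Where do the two saddle points stand on the path? The transition state is late in both members. And where does the step end? The nitro member ends as `CC#[N+][N-]c1ccccc1[N+](=O)[O-]` and the methoxymethyl member as `CC#[N+][N-]c1ccccc1COC`, each beside dinitrogen. For these two ends, the reaction energy in electronic energy between the separate, relaxed molecules of the two sides at ωB97M-V/def2-TZVP//B3LYP-D3(BJ)/def2-SVP in the gas phase for the nitro member, 15.5 kcal/mol, is lower than that for the methoxymethyl member, 21.1 kcal/mol.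

What is left to look at? N2 leaves with N8 as dinitrogen, and C7 stays in the fragment that holds the aryl ring. At N2, the charge on N2 at the transition state of the nitro member, -0.02 e, is more positive than that at the transition state of the methoxymethyl member, -0.05 e. At C7, the charge on C7 at the transition state of the methoxymethyl member, 0.12 e, is more negative than that at the transition state of the nitro member, 0.17 e. Does the charge on C7 go along with the barrier here?

In this pair the lower barrier in electronic energy above the reactant at its lowest located minimum at ωB97M-V/def2-TZVP//B3LYP-D3(BJ)/def2-SVP in the gas phase goes with the more positive charge on C7 at the transition state.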